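`COC(=O)[C:8](/[CH:2]=[CH:5]/C(OC)OC)=[N+:7]=[N-:4]`

Question: how high is the barrier of the step below at each of six levels of theory, and what does each level do to it?

On the reactant side, C8 carries the ester group and the diazo nitrogens, with N7 bound to C8 and N4 at the end of the chain. Next to C8 stands C2, a CH carbon double-bonded to C5, and C5 bears the dimethoxymethyl group. N4 and C5 are the two ends of a five-atom chain: C5, C2, C8, N7, N4. The step as drawn is `COC(=O)[C:8](/[CH:2]=[CH:5]/C(OC)OC)=[N+:7]=[N-:4]>>COC(=O)[C:8]1=[CH:2][C@@H:5](C(OC)OC)[N:4]=[N:7]1`.

As drawn, from left to right, this step is a 1,5-electrocyclisation of a vinyldiazo compound to a 3H-pyrazole.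

Read from the drawing, C5-N4 forms and joins the two ends of that chain, so a five-membered ring closes. C2-C8 rises to a double bond, and C5-C2 and C8-N7 each drop to a single bond. The ester group stays on C8, and the dimethoxymethyl group stays on C5, now a ring carbon.

The saddle point and the minima on both sides were optimised at B3LYP-D3(BJ)/def2-SVP, and the other five levels are single points on those structures. What does each of these levels do to the barrier? How high is the barrier at each? What energy separates the two ends of the path? Barriers are counted from the minimum at the reactant end of the path; unless something else is named they are given in electronic energy, in the gas phase, at B3LYP-D3(BJ)/def2-SVP.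

Take the shifts in turn, beginning with a change of basis set alone, where going from B3LYP-D3(BJ)/def2-SVP to B3LYP-D3(BJ)/6-31G(d)//B3LYP-D3(BJ)/def2-SVP, in electronic energy in the gas phase, lowers the barrier, counted from the minimum at the reactant end of the path, by 2.4 kcal/mol. Two levels of a second functional come next. For the first of them, going from B3LYP-D3(BJ)/def2-SVP to M06-2X/6-311+G(d,p)//B3LYP-D3(BJ)/def2-SVP, in electronic energy in the gas phase, raises the barrier, counted from the minimum at the reactant end of the path, by 2.6 kcal/mol. For the second, going from B3LYP-D3(BJ)/def2-SVP to M06-2X/def2-TZVP//B3LYP-D3(BJ)/def2-SVP, in electronic energy in the gas phase, raises the barrier, counted from the minimum at the reactant end of the path, by 3.7 kcal/mol. A third functional then enters, and going from B3LYP-D3(BJ)/def2-SVP to PBE0-D3(BJ)/def2-TZVP//B3LYP-D3(BJ)/def2-SVP, in electronic energy in the gas phase, moves the barrier, counted from the minimum at the reactant end of the path, by 0.8 kcal/mol, which counts as about the same. A fourth closes the series, and going from B3LYP-D3(BJ)/def2-SVP to ωB97X-D/def2-TZVP//B3LYP-D3(BJ)/def2-SVP, in electronic energy in the gas phase, raises the barrier, counted from the minimum at the reactant end of the path, by 1.6 kcal/mol.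

Now the barriers themselves, from the geometry's own level onward in the same order: keeping the structures of the saddle point and of the minima on both sides as B3LYP-D3(BJ)/def2-SVP gave them, the barrier in electronic energy above the minimum at the reactant end of the path in the gas phase is 28.8 kcal/mol at B3LYP-D3(BJ)/def2-SVP, 26.4 kcal/mol at B3LYP-D3(BJ)/6-31G(d), 31.3 kcal/mol at M06-2X/6-311+G(d,p), 32.4 kcal/mol at M06-2X/def2-TZVP, 28.0 kcal/mol at PBE0-D3(BJ)/def2-TZVP and 30.4 kcal/mol at ωB97X-D/def2-TZVP.

The ends of the path remain. The geometry's own level yields a -0.3 kcal/mol reaction energy in electronic energy between the minima at the two ends of the path at B3LYP-D3(BJ)/def2-SVP in the gas phase. With the change of basis set alone, the calculation has a -3.6 kcal/mol reaction energy in electronic energy between the minima at the two ends of the path at B3LYP-D3(BJ)/6-31G(d)//B3LYP-D3(BJ)/def2-SVP in the gas phase. The next pair of levels returns a -5.4 kcal/mol reaction energy in electronic energy between the minima at the two ends of the path at M06-2X/6-311+G(d,p)//B3LYP-D3(BJ)/def2-SVP in the gas phase and a -3.6 kcal/mol reaction energy in electronic energy between the minima at the two ends of the path at M06-2X/def2-TZVP//B3LYP-D3(BJ)/def2-SVP in the gas phase. The series closes with a -5.0 kcal/mol reaction energy in electronic energy between the minima at the two ends of the path at PBE0-D3(BJ)/def2-TZVP//B3LYP-D3(BJ)/def2-SVP in the gas phase and then a -5.4 kcal/mol reaction energy in electronic energy between the minima at the two ends of the path at ωB97X-D/def2-TZVP//B3LYP-D3(BJ)/def2-SVP in the gas phase.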